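How far along its path does the saddle point of this step lie, and where does that place it among the steps of its class? At the reactant end of the path, before any bond has started to change, the two molecules stand apart, and the step as drawn is `CCC(=O)[C:1]#[N+:6][S-:5].CC(C)(C)[C:9]#[CH:4]>>CCC(=O)[c:1]1[n:6][s:5][cH:4][c:9]1C(C)(C)C`. As drawn, from left to right, this step is a 1,3-dipolar cycloaddition of a nitrile sulfide to an alkyne.

The nitrile sulfide `CCC(=O)[C:1]#[N+:6][S-:5]` offers a chain of three atoms: C1 is joined by a triple bond to N6, and N6 by a single bond to S5. Its formal charges stand on the two heteroatoms, plus on N6 and minus on S5. C1 bears the only substituent of this molecule, a propanoyl group, so the atom next to C1 is a ketone carbonyl carbon, which in turn carries an ethyl group. The alkyne `CC(C)(C)[C:9]#[CH:4]` offers two atoms, C9 and C4, joined by a triple bond. C4 is the terminal carbon and carries a hydrogen. C9 carries a tert-butyl group, so the atom next to C9 is a quaternary carbon with three methyl groups.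

Two bonds form, C1-C9 and S5-C4. The carbon with the propanoyl group thus meets the carbon with the tert-butyl group, and the sulfur meets the carbon with the hydrogen. C1-N6 and C9-C4 are triple bonds as drawn in the reactants and ring bonds in the product, and the order of each comes down. As drawn, no bond breaks, and N6 stays bonded to S5. The carbonyl oxygen, the ethyl group and the three methyl groups take no part in the bonds that change.

The product is `CCC(=O)[c:1]1[n:6][s:5][cH:4][c:9]1C(C)(C)C`, and it has a five-membered ring. Its ring atoms, in sequence, are C1, N6, S5, C4 and C9. C1 keeps the propanoyl group, C9 the tert-butyl group and C4 its hydrogen, while N6 and S5 carry no substituent. The product as drawn has no formal charges, and the two groups stand on neighbouring ring carbons.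

At B3LYP-D3(BJ)/def2-SVP in the gas phase: electronic energies, counted from the complex of the two partners; a bond's progress is the share made of its change in Wiberg bond order between the path's two ends. 15.9 kcal/mol up to the saddle point, -74.2 kcal/mol from end to end of the path. The saddle point in numbers: C1-C9 2.44 Å (bond order 0.23) and S5-C4 2.66 Å (bond order 0.24). On the mean the two forming bonds have come 19% of their way at the saddle point; the 205 steps of its class computed alike show a median of 18%, eight of ten between 16% and 20%: this step lies at the upper edge of that span, within a point of its end. Of these steps the half with a reaction energy of -75.4 kcal/mol or under has its saddle points at a median of 17%, the other half at 19%: in this class the bonds have come less far at the saddle points of the more downhill steps; this step is of the less downhill half. Three classes, computed alike and ordered by their median reaction energies, each with that median and, behind it, the median of how far the bonds have come at its saddle points: this step's own class, 205 steps: -75.4 kcal/mol, 18%; 209 steps of the kind a four-electron ring opening of a 2H-oxete: -27.6 kcal/mol, 48%; 74 steps of the kind a loss of dinitrogen from a 2,5-disubstituted tetrazole to a nitrile imine: +20.4 kcal/mol, 68%. On a next step of this step's class allow for 2 points to either side of the class's median: eight of ten or more of its steps lie within that; less far the more downhill that next step is. On the same geometries the more reliable ωB97M-V/def2-TZVP gives this step a reaction energy of -82.4 kcal/mol. At ωB97M-V/def2-TZVP the median reaction energy for this step's class would be about -83 kcal/mol in place of -75.4 kcal/mol.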